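`[CH:1]#[N+:2][NH-:4].Brc1ccc([C:8]#[CH:7])cc1>>Brc1ccc(-[c:8]2[cH:1][n:2][nH:4][cH:7]2)cc1`

`[CH:1]#[N+:2][NH-:4].Fc1c(F)c(F)c([C:8]#[CH:7])c(F)c1F>>Fc1c(F)c(F)c(-[c:8]2[cH:1][n:2][nH:4][cH:7]2)c(F)c1F`

As drawn, from left to right, either reaction is a 1,3-dipolar cycloaddition of a nitrile imine to an alkyne.

What stays the same in both reactions is the nitrile imine, a chain of three heavy atoms. C1 carries one hydrogen and is triply bonded to N2, which bears a formal positive charge; N2 is singly bonded to N4, which carries one hydrogen and a formal negative charge. Also common to both is the terminal alkyne unit, in which C7 carries one hydrogen and is triply bonded to C8. In the 4-bromophenyl member and the pentafluorophenyl member alike, two bonds form, C1-C8 and N4-C7, and no bond breaks as drawn. The new ring has five atoms and runs C1, N2, N4, C7, C8. The one group that is changed stands directly on C8, an atom of the new bond C1-C8, and is attached there through a carbon of its own ring. In the 4-bromophenyl member, that group is a phenyl ring with bromine para to the point of attachment. In the pentafluorophenyl member, it is a phenyl ring with fluorine on all five remaining carbons. C7, the neighbour of C8 in the alkyne, bears hydrogen in both members. Each product is a neutral pyrazole, with N2 and N4 adjacent in the ring, hydrogen on C1, N4 and C7, and the aryl group of its member on C8.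

A barrier means, for both members, the height above the separated molecules; the barriers are given at B3LYP-D3(BJ)/def2-SVP, in the gas phase, all of them; one set of geometries, from B3LYP-D3(BJ)/def2-SVP, serves both kinds of energy, and the harmonic frequencies come from there too; which barrier is the lower is said only for gaps over 1.0 kcal/mol; 298.15 K and 1 atm, ideal gas, are the conditions of the free energies; the free energy, unlike the electronic energy, counts that two separate molecules give up free motion to reach one saddle point.

In electronic energy, the 4-bromophenyl member has a barrier of 7.0 kcal/mol and the pentafluorophenyl member one of 5.2 kcal/mol: the pentafluorophenyl member has the lower barrier, by 1.8 kcal/mol.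

In free energy the barrier is 18.6 kcal/mol for the 4-bromophenyl member and 17.3 kcal/mol for the pentafluorophenyl member; between the two lies a gap of 1.3 kcal/mol, the pentafluorophenyl member being the lower.

With the change of the kind of energy the 4-bromophenyl member's barrier moves by +11.6 kcal/mol and the pentafluorophenyl member's by +12.1 kcal/mol; the pentafluorophenyl member's barrier less the 4-bromophenyl member's makes a gap of -1.8 kcal/mol before the change and of -1.3 kcal/mol after, a move of 0.5 kcal/mol.

With 107 pairs of 111 reactions of this class counted, a gap moves by 0.4 kcal/mol in the median where a barrier moves by 12.0 kcal/mol (sizes alone), and by 0.8 kcal/mol or less in eight pairs of ten; the order that is called in electronic energy, in 50 pairs, stands in free energy in 39, is turned round in none and is too close to call in 11; the class's count takes in this pair too.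

For a further pair of this class, the gap in free energy is estimated as the gap in electronic energy, plus or minus 0.8 kcal/mol in eight cases of ten; the barriers themselves move at least twice as far: 12.0 kcal/mol in the median against 0.4 kcal/mol; these numbers are on the change of the kind of energy alone, not on how true the harmonic treatment is.

This pair's gap moves by 0.5 kcal/mol, within the allowance of 0.8 kcal/mol; the order of the two holds, with the pentafluorophenyl member the lower in electronic energy as in free energy.

How often such an estimate holds was counted on some computed cases of the class; for further cases it may hold less often.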